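Let us begin with what the forecaster could see, and what it could not. It had the drawn structures, the list of bonds that change, the level and the medium. It had no number from the calculation. So look at what it looked at, the labelled reaction `O=[C:3]([CH:5]=[N+:1]=[N-:2])[CH2:9]C1CCCC1>>[N:2]#[N:1].O=[C:3]=[CH:5][CH2:9]C1CCCC1`. The carbonyl carbon C3 carries two neighbours, the diazo carbon C5 and the methylene carbon C9. C9 in turn bears a cyclopentane ring of five carbons. What has to happen? C5-N1 breaks, and the two nitrogens leave as `N#N`. C9-C3 breaks and C9-C5 forms, so C9 moves across from C3 to C5. C3-C5 rises to a double bond. You end with `O=C=CCC1CCCC1`.

What can you reason from that with no computer at hand? The forecaster reasoned that dinitrogen would be an exceptionally good leaving group. It reasoned that the cumulated product would add to the driving force. It expected the release of a small gas molecule to ease the free-energy barrier. The forecaster judged that a primary alkyl carbon would migrate with moderate aptitude. It assumed that the cyclopentyl ring would neither help nor hinder the shift. The forecaster concluded that this kind of rearrangement would need real heating. The forecaster judged the height of the barrier from this balance.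

And the shape of the saddle point? The forecaster expected the departure of nitrogen to lead and the alkyl shift to lag. C5-N1 should be much lengthened at the transition state. C9-C3 should be stretched only slightly beyond a normal single bond. The new contact C9-C5 should still be long. C9 would bridge the two carbons in an unsymmetrical three-centre arrangement. The forecaster reasoned that the migration would have barely begun, and that the transition state would sit early on the path.

Now to the calculation. The saddle point it locates has a single imaginary frequency of 287i cm-1. What moves in that mode? Of the stretching of the three forming and breaking bonds in the imaginary mode, C5-N1 makes up 74%. Of the stretching of the three forming and breaking bonds in the imaginary mode, C9-C5 makes up 23%, and of the stretching of the three forming and breaking bonds in the imaginary mode, C9-C3 makes up 4%.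

Take the bonds one at a time, and you can start with the bond to nitrogen. The optimised structures have a C5-N1 distance of 1.31 Å at the reactant end of the path and a C5-N1 distance of 2.17 Å at the transition state. Next comes the carbon that moves. Its new bond ends with a C9-C5 distance of 1.52 Å at the product end of the path, and the saddle point has a C9-C5 distance of 2.23 Å at the transition state. The forecast of 2.15 Å for C9-C5 was 0.08 Å too short, which counts as a hit. The bond it gives up has a C9-C3 distance of 1.52 Å at the reactant end of the path, and the saddle point has a C9-C3 distance of 1.59 Å at the transition state. The forecast of 1.62 Å for C9-C3 was 0.03 Å too long, which counts as a hit. For the migrating carbon, C9-C3 at the transition state, 1.59 Å, is shorter than C9-C5, 2.23 Å.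

Lengths are one measure, and bond orders are another. The bond orders are of Wiberg's kind, in the IAO basis and the charges are IAO charges, at B3LYP-D3(BJ)/def2-SVP. The saddle point has a bond order of 0.23 for C5-N1 at the transition state, a bond order of 0.80 for C9-C3 and a bond order of 0.17 for C9-C5. The two remaining bonds show a bond order of 1.36 for C3-C5 and a bond order of 2.95 for N1-N2. How far has each bond come? C5-N1 has made 83% of its change in bond order. C9-C5 has made 17% of its change in bond order, and C9-C3 has made 17% of its change in bond order. On average the three forming and breaking bonds stand at 39% of their change in bond order. As to where the saddle point stands on the path, the blind forecast that the transition state would be early holds: the saddle point is early. The path has a single stage, and along the path C9-C5 lags behind C5-N1. You can also look at N1, where the calculation has a charge of 0.26 e on N1 at the reactant end of the path and a charge of 0.05 e on N1 at the transition state.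

How high is the climb, then? Unless something else is named, an energy here is a free energy (low modes after Grimme, 1 atm) at ωB97M-V/def2-TZVP on geometries from B3LYP-D3(BJ)/def2-SVP in the gas phase, and a barrier is counted from the minimum at the reactant end of the path. The step as a whole comes with a reaction energy in free energy (low modes after Grimme, 1 atm) between the minima at the two ends of the path at ωB97M-V/def2-TZVP//B3LYP-D3(BJ)/def2-SVP in the gas phase that comes to -37.8 kcal/mol. Does a surrounding medium shift the height? Going from the gas phase to the SMD (solvation model based on density) continuum model of acetonitrile at B3LYP-D3(BJ)/def2-SVP, in electronic energy, moves the barrier, counted from the reactant at its lowest located minimum, by 0.2 kcal/mol, which counts as about the same. For the second medium, going from the gas phase to the SMD (solvation model based on density) continuum model of toluene at B3LYP-D3(BJ)/def2-SVP, in electronic energy, moves the barrier, counted from the reactant at its lowest located minimum, by 0.5 kcal/mol, which counts as about the same. Now take the height itself, level by level. The barrier in free energy (low modes after Grimme, 1 atm) above the minimum at the reactant end of the path in the gas phase, always with the saddle point and the minima on both sides as optimised at B3LYP-D3(BJ)/def2-SVP, comes to 39.1 kcal/mol at B3LYP-D3(BJ)/def2-SVP, 36.1 kcal/mol at B3LYP-D3(BJ)/6-31G(d), 33.2 kcal/mol at B3LYP-D3(BJ)/def2-TZVP, 35.9 kcal/mol at M06-2X/6-31G(d) and 29.0 kcal/mol at ωB97M-V/def2-TZVP. The blind forecast of 27.0 kcal/mol for the barrier in free energy (low modes after Grimme, 1 atm) above the minimum at the reactant end of the path at ωB97M-V/def2-TZVP//B3LYP-D3(BJ)/def2-SVP in the gas phase was 2.0 kcal/mol too low, which counts as a hit.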